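`C[C:4]#[N+:6][CH2-:7].CCC[C:1]#[C:5]C>>CCC[C:1]1=[C:5](C)[C:4](C)=[N:6][CH2:7]1`

`[CH:4]#[N+:6][CH2-:7].CCC[C:1]#[C:5]C>>CCC[C:1]1=[C:5](C)[CH:4]=[N:6][CH2:7]1`

As drawn, from left to right, either reaction is a 1,3-dipolar cycloaddition of a nitrile ylide to an alkyne.

The methyl member and the hydrogen member take the same alkyne: a chain of six carbons with its triple bond between C1 and C5, a propyl group on C1 and a methyl group on C5. The nitrile ylide has the same frame in each member. C4 is triply bonded to N6, which carries the formal positive charge, and N6 is singly bonded to the methylene carbon C7, which carries the formal negative charge.

Two bonds form in each member: C4-C5 joins one end of the ylide to the alkyne, and C7-C1 joins its other end. No bond breaks outright. C5-C1 drops to a double bond, and the triple bond between carbon and nitrogen in the ylide appears as a double bond in the product.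

The one group that is changed stands on C4: the methyl member has a methyl group there, the hydrogen member a hydrogen atom. C4 is a reacting atom, the one on which the new bond C4-C5 forms.

Each product holds a five-membered ring with one nitrogen atom. Read round the ring, the atoms are C1, C5, C4, N6 and C7, with double bonds between C1 and C5 and between C4 and N6.

For either member a barrier is the height above the separated molecules; the numbers compared are electronic energies at B3LYP-D3(BJ)/def2-SVP; each structure is the one optimised in the gas phase, and the solvent model is laid on it by a single point; which barrier is the lower is said only for gaps over 1.0 kcal/mol.

The methyl member's barrier stands at 8.8 kcal/mol and the hydrogen member's at 10.0 kcal/mol in the gas phase: the two lie 1.2 kcal/mol apart, and the methyl member has the lower barrier.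

In a conductor-like polarizable continuum model of acetonitrile, the methyl member has a barrier of 10.6 kcal/mol and the hydrogen member one of 12.4 kcal/mol, a gap of 1.8 kcal/mol with the methyl member as the lower.

Between the gas phase and the conductor-like model of acetonitrile the two barriers move by +1.8 kcal/mol (the methyl member) and +2.4 kcal/mol (the hydrogen member); the gap between the two, counted as the hydrogen member's barrier less the methyl member's, changes from +1.2 kcal/mol to +1.8 kcal/mol, by 0.6 kcal/mol.

Across 136 counted pairs of 153 reactions in this class, the sizes of the moves have these medians: 1.8 kcal/mol for a barrier, 0.5 kcal/mol for a gap; for eight of ten gaps the move is 0.9 kcal/mol or less; 99 of the pairs have a gap that is called in the gas phase: in the conductor-like model of acetonitrile the order is kept in 89 of these, turned round in none and too close to call in 10; the count holds this pair too.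

If a further pair of this class is in question, the estimate of the gap in the conductor-like model of acetonitrile is the gap in the gas phase, to within 0.9 kcal/mol in eight cases of ten; a single barrier is another matter: its median move, 1.8 kcal/mol, is at least twice the gap's, 0.5 kcal/mol; how true the continuum model is lies outside these numbers.

Worked on this pair: a move of 0.6 kcal/mol, within the 0.9 kcal/mol that eight of ten keep; and the order stands: the lower barrier is the methyl member's in the gas phase and in the conductor-like model of acetonitrile.

How often such an estimate holds was counted on some computed cases of the class; for further cases it may hold less often.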